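The isopropyl member is `CC(C)/[N:8]=[CH:5]/[O:3][c:1]1ccccc1>>CC(C)[N:8]([CH:5]=[O:3])[c:1]1ccccc1`, and the 2-fluorophenyl member is `Fc1ccccc1/[N:8]=[CH:5]/[O:3][c:1]1ccccc1>>Fc1ccccc1[N:8]([CH:5]=[O:3])[c:1]1ccccc1`.

Taken from left to right as drawn, the one reaction is a Chapman rearrangement and so is the other.

One group separates the two structures: the group on N8 is an isopropyl group in the isopropyl member and a 2-fluorophenyl ring in the 2-fluorophenyl member. The left-hand side of each reaction is one molecule. There, the phenyl ring is bonded through C1 to O3, O3 is bonded to C5, which bears one hydrogen, and C5 is double-bonded to N8. The right-hand side is again one molecule, a formamide whose nitrogen N8 bears three groups: the changed group, the phenyl ring through C1, and the formyl carbon C5. In both members, the right-hand side has a bond that the left-hand side does not have: C1-N8 forms. The bond C1-O3 breaks and is gone from the right-hand side. As drawn, O3-C5 rises to a double bond, and C5-N8 drops to a single bond. On both sides, the changed group stands directly on N8, one of the atoms whose bonds change. In the isopropyl member, its central carbon is the atom bonded to N8. In the 2-fluorophenyl member, a ring carbon is bonded to N8, and the fluorine stands further off, on the ring carbon next to that one.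

Both reaction energies are defined alike: the difference between the reactant and the product, each at its lowest located minimum, with the left-hand side subtracted; only the level changes; the reaction energies stay electronic and in the gas phase; the four numbers rest on the structures optimised at B3LYP-D3(BJ)/def2-SVP; two reaction energies within 1.0 kcal/mol of each other are too close to call; otherwise the more negative one is named as the lower.

For the reaction energy at B3LYP/def2-SVP the calculation returns -16.0 kcal/mol for the isopropyl member and -14.0 kcal/mol for the 2-fluorophenyl member: the isopropyl member is lower in reaction energy by 2.0 kcal/mol.

At B3LYP-D3(BJ)/def2-SVP the isopropyl member shows a reaction energy of -19.5 kcal/mol, the 2-fluorophenyl member one of -17.3 kcal/mol, so that the isopropyl member lies 2.2 kcal/mol lower.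

The 2-fluorophenyl member's reaction energy less the isopropyl member's equals the energy of an exchange on paper, in which the 2-fluorophenyl member's reaction runs forwards and the isopropyl member's backwards.

As the level changes, the isopropyl member's reaction energy shifts by -3.5 kcal/mol, the 2-fluorophenyl member's by -3.3 kcal/mol; the difference reads +2.0 kcal/mol at B3LYP/def2-SVP and +2.2 kcal/mol at B3LYP-D3(BJ)/def2-SVP and so changes by 0.2 kcal/mol.

From 132 reactions of this class 178 pairs were formed and counted: by size, reaction energies shift by 2.3 kcal/mol in the median and differences change by 0.4 kcal/mol; eight in ten differences change by no more than 1.4 kcal/mol; 90 pairs can be ranked at B3LYP/def2-SVP, and at B3LYP-D3(BJ)/def2-SVP the ranking is unchanged in 56, reversed in none and lost, as too close, in 34; this pair was itself counted.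

Looking ahead to the next pair of this class, take the difference at B3LYP-D3(BJ)/def2-SVP to be its value at B3LYP/def2-SVP: within 1.4 kcal/mol of that value eight times out of ten; the ranking is kept in 56 of 90 ranked pairs; for a single reaction energy the median shift is 2.3 kcal/mol, two times the difference's 0.4 kcal/mol or more; what is measured is the change of level, not the error of either level.

For this pair the rule is off by 0.2 kcal/mol, a miss within the 1.4 kcal/mol that covers eight pairs in ten; the isopropyl member stays the lower member, at B3LYP/def2-SVP and at B3LYP-D3(BJ)/def2-SVP.

How often such an estimate holds was counted on some computed cases of the class; for further cases it may hold less often.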